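The forecaster had before it the two drawn structures, the list of bonds that change, and the questions put to it. It had no energy, no distance and no bond order from any calculation.

What do the structures show? The reactant `C=[C:5]1[C-:9](C)[C@H:7](C)[N@H+:1]1N` is a ring of four atoms. N1 carries a formal positive charge, a hydrogen and an amino group. C9 carries a formal negative charge and a methyl group. C7 bears a methyl group and sits between C9 and N1, and C5 holds a methylene group outside the ring. In the product `C=[C:5](/[C:9](C)=[CH:7]\C)[NH:1]N` the ring is open. The N1-C7 bond breaks, C9-C7 rises to a double bond, and N1 stays attached to C5 as a neutral nitrogen.

How high would the climb be? The forecaster reasoned that the negative carbon C9 would push its electron pair toward C7 while the positive nitrogen would take up the pair of the breaking bond. It thought that quenching the opposite charges and opening the small ring should make the step release much energy. It expected the positive charge on N1 to leave the bond to C7 already stretched and weak in the reactant. The forecaster concluded that the well holding the ring closed should be shallow and the barrier small.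

Where on the path would the saddle point lie? The forecaster expected that only a small amount of bond breaking would be needed before the system ran on to the open product. It guessed an early transition state, and it expected the breaking bond to be stretched only somewhat beyond its reactant value.

Now the geometry. The calculation gives an N1-C7 distance of 1.54 Å at the reactant end of the path and an N1-C7 distance of 1.86 Å at the transition state. The saddle point has a single imaginary frequency of 623i cm-1, and the path has a single stage.

How far have the bonds changed there? In what comes next, bond orders are Wiberg bond orders in the IAO basis and charges are IAO charges, at B3LYP-D3(BJ)/def2-SVP. The calculation gives an N1-C7 bond order of 0.56 at the transition state, a C9-C7 bond order of 1.21 and a C5-C9 bond order of 1.32. By that count, N1-C7 stands at 37% of its change in bond order. The charge on nitrogen comes out as 0.00 e on N1 at the reactant end of the path and -0.10 e on N1 at the transition state.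

Next the energies. For these, what follows is electronic energy at ωB97M-V/def2-TZVP on geometries from B3LYP-D3(BJ)/def2-SVP in the gas phase wherever nothing else is named, with each barrier counted from the minimum at the reactant end of the path. The calculation gives a 15.2 kcal/mol barrier in electronic energy above the minimum at the reactant end of the path at ωB97M-V/def2-TZVP//B3LYP-D3(BJ)/def2-SVP in the gas phase. Across the methods, the same saddle point gives a barrier in electronic energy above the minimum at the reactant end of the path in the gas phase of 13.1 kcal/mol at B3LYP-D3(BJ)/def2-SVP, 15.4 kcal/mol at M06-2X/def2-TZVP and 15.2 kcal/mol at ωB97M-V/def2-TZVP. For the whole step the calculation gives a reaction energy of -51.2 kcal/mol in electronic energy between the minima at the two ends of the path at ωB97M-V/def2-TZVP//B3LYP-D3(BJ)/def2-SVP in the gas phase.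

The verdicts remain. On the breaking bond: the blind forecast of 1.95 Å for N1-C7 at the transition state came out 0.09 Å too long, which counts as a hit. On the place of the saddle point: the blind forecast that the transition state would be early holds: the transition state is early. On the height of the climb: the blind forecast of 6.0 kcal/mol for the barrier in electronic energy above the minimum at the reactant end of the path at ωB97M-V/def2-TZVP//B3LYP-D3(BJ)/def2-SVP in the gas phase came out 9.2 kcal/mol too low.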